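Note to self, on what "the barrier" means for one step: `C[C:1](=[CH2:8])[CH-:3][N+:4](C(F)F)=[CH2:2]>>C[C:1]1=[CH:3][N:4](C(F)F)[CH2:2][CH2:8]1`. Reading the left side, C1 carries a methyl group and is doubly bonded to C8, a methylene end. C1 is also bonded to C3, a carbon with one hydrogen and a formal negative charge. C3 sits next to N4, which has a formal positive charge and carries the difluoromethyl group, and N4 is doubly bonded to the other methylene end, C2. Reading across to the right side, C2-C8 forms and closes a five-membered ring of C1, C3, N4, C2 and C8. C1-C8 drops to a single bond, N4-C2 drops to a single bond, and C3-C1 rises to a double bond. The formal charges on C3 and N4 are gone in the product as drawn.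

The step drawn here, read from left to right, is a 1,5-electrocyclisation of a C-vinyl azomethine ylide.

How high is the saddle point between these two structures? How many numbers can be called its barrier? Convention for what comes next: the setting, unless another is named: electronic energy, ωB97M-V/def2-TZVP//B3LYP-D3(BJ)/def2-SVP, the gas phase; a barrier is measured from the minimum at the reactant end of the path. Crossing the saddle point takes a barrier in electronic energy above the minimum at the reactant end of the path at ωB97M-V/def2-TZVP//B3LYP-D3(BJ)/def2-SVP in the gas phase that comes to 6.8 kcal/mol.

What happens once vibrations enter? Next on the ladder comes a barrier in electronic energy with zero-point energy above the minimum at the reactant end of the path at ωB97M-V/def2-TZVP//B3LYP-D3(BJ)/def2-SVP in the gas phase that comes to 6.6 kcal/mol. Where does enthalpy put the step? The ladder continues with a barrier in enthalpy above the minimum at the reactant end of the path at ωB97M-V/def2-TZVP//B3LYP-D3(BJ)/def2-SVP in the gas phase that comes to 6.1 kcal/mol. At B3LYP-D3(BJ)/def2-SVP in the gas phase, enthalpy in place of electronic energy moves the barrier, counted from the minimum at the reactant end of the path, by 0.7 kcal/mol, which counts as about the same.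

The quantity that enters a rate constant comes next: the full thermodynamic cost of reaching the saddle point at a given temperature. For this step the calculation finds a barrier in free energy (harmonic, 1 atm) above the minimum at the reactant end of the path at ωB97M-V/def2-TZVP//B3LYP-D3(BJ)/def2-SVP in the gas phase that comes to 7.1 kcal/mol. At B3LYP-D3(BJ)/def2-SVP in the gas phase, free energy (harmonic, 1 atm) in place of electronic energy moves the barrier, counted from the minimum at the reactant end of the path, by 0.3 kcal/mol, which counts as about the same.

What about the treatment of the low modes? Swapping it in, the step carries a barrier in free energy (low modes after Grimme, 1 atm) above the minimum at the reactant end of the path at ωB97M-V/def2-TZVP//B3LYP-D3(BJ)/def2-SVP in the gas phase that comes to 7.0 kcal/mol.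

And the standard state? The harmonic treatment there has a barrier in free energy (harmonic, 1 M) above the minimum at the reactant end of the path at ωB97M-V/def2-TZVP//B3LYP-D3(BJ)/def2-SVP in the gas phase that comes to 7.1 kcal/mol. The low-mode treatment there has a barrier in free energy (low modes after Grimme, 1 M) above the minimum at the reactant end of the path at ωB97M-V/def2-TZVP//B3LYP-D3(BJ)/def2-SVP in the gas phase that comes to 7.0 kcal/mol.

Where does the step lead, once the saddle point is crossed? The step has a reaction energy of -48.4 kcal/mol in electronic energy between the minima at the two ends of the path at B3LYP-D3(BJ)/def2-SVP in the gas phase. The same step shows a reaction energy of -55.4 kcal/mol in electronic energy between the minima at the two ends of the path at ωB97M-V/def2-TZVP//B3LYP-D3(BJ)/def2-SVP in the gas phase.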